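`COC(=O)[C:7]1=[C:5](C2OCCO2)[N:9](C)[C:2](=[O:1])[C:4]1=O`

Two bonds have to break in this step, N9-C2 and C2-C4, and both of them end at C2, the ring carbon that carries O1. The reaction as drawn is `COC(=O)[C:7]1=[C:5](C2OCCO2)[N:9](C)[C:2](=[O:1])[C:4]1=O>>COC(=O)[C:7](/[C:5](C1OCCO1)=[N:9]/C)=[C:4]=O.[C-:2]#[O+:1]`. As drawn, from left to right, this step is a loss of carbon monoxide from a pyrrole-2,3-dione to an imidoylketene.

The reactant is built on a five-membered ring. Going round it, one meets C7, C5, N9, C2 and C4, with the ring double bond joining C7 and C5. C7 bears the ester group, C5 the dioxolane ring and N9 a methyl group, while C2 and C4 each carry a carbonyl oxygen, the one on C2 being O1. Each of the two breaking bonds is a link of the ring. The ring opens at C2, which leaves with O1 as carbon monoxide, `[C-]#[O+]`. The four ring atoms left behind form an open chain, `C/[N:9]=[C:5](/[C:7](=[C:4]=O)C(=O)OC)C1OCCO1`, running N9, C5, C7, C4.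

The drawing also asks for changes in the bonds that stay. C2-O1 rises to a triple bond. N9-C5 rises to a double bond, an imine with the methyl group on N9. C4-C7 rises to a double bond, and C4 becomes the central carbon of a ketene with its own oxygen. C7-C5 drops to a single bond. Three things remain open: the place of the transition state along the path, the height of the barrier, and the extent of the bond changes at the transition state.

What follows is electronic energy at B3LYP-D3(BJ)/def2-SVP in the gas phase wherever nothing else is named, with each barrier counted from the minimum at the reactant end of the path. Bond orders are Wiberg bond orders in the IAO basis. The path runs in one stage. The atoms to look at along the path are C2 and its two neighbours N9 and C4. 3% into the stretch of the path in which the bonds change, the electronic energy at B3LYP-D3(BJ)/def2-SVP in the gas phase stands at 12.8 kcal/mol above the minimum at the reactant end of the path; N9-C2 is 1.43 Å long (bond order 1.05), C2-C4 is 1.70 Å long (0.79).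

Where does the transition state lie? The transition state comes at 57% of the stretch of the path in which the bonds change. N9-C2 and C2-C4 are the bonds to read at that point. 57% into the stretch of the path in which the bonds change, the electronic energy at B3LYP-D3(BJ)/def2-SVP in the gas phase stands at 47.0 kcal/mol above the minimum at the reactant end of the path; N9-C2 is 2.09 Å long (bond order 0.31), C2-C4 is 2.25 Å long (0.25). The point at 57% of that stretch is not the path's end: its energy stands 10.7 kcal/mol above the minimum at the product end of the path. The calculation assigns the step a 36.3 kcal/mol reaction energy in electronic energy between the minima at the two ends of the path at B3LYP-D3(BJ)/def2-SVP in the gas phase.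

How high is the barrier of this step? The climb comes out as a barrier in electronic energy above the minimum at the reactant end of the path at B3LYP-D3(BJ)/def2-SVP in the gas phase that comes to 47.0 kcal/mol. Beside it stands a barrier in electronic energy above the minimum at the reactant end of the path at ωB97M-V/def2-TZVP//B3LYP-D3(BJ)/def2-SVP in the gas phase that comes to 45.0 kcal/mol.

How far have the bond changes come at the transition state? Judged by how far the bond changes have come at the transition state, 73% on average (under 40% early, over 60% late), the transition state is late; the per cent of the stretch says where it lies on the way, which is another measure. B3LYP-D3(BJ)/def2-SVP puts this step's reaction energy too high: on the same geometries ωB97M-V/def2-TZVP gives +27.8 kcal/mol.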